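`COC(=O)C[C:8](=[O:9])[Si:7](C)(C)C`

Start with what stays the same in both reactions: a silicon atom, Si7, carrying three methyl groups and bonded to the carbonyl carbon C8, whose oxygen is O9. Here is the first reaction as drawn: `COC(=O)C[C:8](=[O:9])[Si:7](C)(C)C>>COC(=O)C[C:8][O:9][Si:7](C)(C)C`. And here is the second: `C[Si:7](C)(C)[C:8](c1cccc(C#N)c1)=[O:9]>>C[Si:7](C)(C)[O:9][C:8]c1cccc(C#N)c1`. What do you see happen in each? Si7-O9 forms, Si7-C8 breaks and C8-O9 drops to a single bond. The silicon has moved from carbon to oxygen.

So what has been changed? One group, the one on C8. In the first member it is (methoxycarbonyl)methyl, a methylene carbon bearing the ester group. In the second it is 3-cyanophenyl, a ring carbon attached to C8 and the cyano group out on the ring. You will notice that this group sits directly on an atom that loses a bond, and that it stays on C8 throughout.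

That leaves you with some open questions. How high is the barrier in each member? Do the two bonds to Si7 respond to the change? What happens to the charge on C8? Where does each step end?

Take the barrier, and a word on how it is counted: the level is ωB97M-V/def2-TZVP//B3LYP-D3(BJ)/def2-SVP in the gas phase and the energies are given in electronic energy, unless something else is named; a barrier is counted from the reactant at its lowest located minimum. In the calculation, from the 3-cyanophenyl member to the (methoxycarbonyl)methyl member the barrier in electronic energy above the reactant at its lowest located minimum at ωB97M-V/def2-TZVP//B3LYP-D3(BJ)/def2-SVP in the gas phase goes up by 2.5 kcal/mol, from 29.5 kcal/mol to 32.0 kcal/mol.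

Now go to the two transition states, where the bond orders are of Wiberg's kind, in the IAO basis and the charges are IAO charges, at B3LYP-D3(BJ)/def2-SVP. Where on the path do they stand? The transition state is central in both members. Take Si7-C8, the bond to the carbon carrying the group, and then Si7-O9: how far has each one come in each member? The two members are about the same in the share of its change in bond order that Si7-O9 has made, the share of its change in bond order that Si7-C8 has made, the charge on Si7 and the charge on O9, all at the transition state.

What about C8 itself, the atom that carries the changed group? The charge on C8 at the transition state of the (methoxycarbonyl)methyl member, 0.06 e, is more positive than that at the transition state of the 3-cyanophenyl member, 0.02 e.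

And where does each step end? The reaction energy in electronic energy between the separate, relaxed molecules of the two sides at ωB97M-V/def2-TZVP//B3LYP-D3(BJ)/def2-SVP in the gas phase for the (methoxycarbonyl)methyl member, 24.0 kcal/mol, is higher than that for the 3-cyanophenyl member, 21.7 kcal/mol.

One more look at the barrier, now with the method behind the geometries. Set it beside the first barrier and judge for yourself how far the effect hangs on the method. The barrier in electronic energy above the reactant at its lowest located minimum at B3LYP-D3(BJ)/def2-SVP in the gas phase for the (methoxycarbonyl)methyl member, 39.7 kcal/mol, is higher than that for the 3-cyanophenyl member, 36.2 kcal/mol.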